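`FC(F)[C:1]1=[CH:10][C:6](=[O:2])[C:4](=[O:9])[O:3]1>>FC(F)[C:1]([CH:10]=[C:6]=[O:2])=[O:3].[C-:4]#[O+:9]`

`FC(F)(F)O[C:1]1=[CH:10][C:6](=[O:2])[C:4](=[O:9])[O:3]1>>FC(F)(F)O[C:1]([CH:10]=[C:6]=[O:2])=[O:3].[C-:4]#[O+:9]`

The pair shown is made of two reactions of a single class: from left to right as drawn, a loss of carbon monoxide from a furan-2,3-dione to an alpha-oxoketene each time.

The single change between the two reactions is the group on C1: a difluoromethyl group in the difluoromethyl member, a trifluoromethoxy group in the trifluoromethoxy member. In each member the left-hand side is one molecule, a five-membered ring of C1, C10, C6, C4 and O3, with O2 doubly bonded to C6 and O9 doubly bonded to C4. The right-hand side is two molecules: carbon monoxide, made up of C4 and O9, and an open chain running from O2 through C6, C10 and C1 to O3. In both members O3-C4 and C4-C6 break, and the ring is gone. No new pair of atoms is bonded on the right-hand side. The bonds present on both sides differ in order as drawn: O3-C1 rises to a double bond, C6-C10 rises to a double bond, C10-C1 drops to a single bond, and C4-O9 rises to a triple bond. The changed group sits directly on C1 on both sides, an atom whose bonds change: on the left-hand side C1 is a ring atom, and on the right-hand side it is the carbonyl carbon of the chain. On the left-hand side, C4 lies further off from the group, beyond O3.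

Lower means further towards the negative; at 1.0 kcal/mol or less apart, two reaction energies are too close to call; for both members the reaction energy is taken between the separate, relaxed molecules of the two sides, right-hand side less left-hand side; reactants and products keep the structures optimised at B3LYP-D3(BJ)/def2-SVP, at whichever level their energy is computed; only the level changes; the reaction energies stay electronic and in the gas phase. The difluoromethyl member's reaction energy at B3LYP-D3(BJ)/def2-SVP amounts to 16.5 kcal/mol, the trifluoromethoxy member's to 6.3 kcal/mol: the trifluoromethoxy member is lower in reaction energy by 10.2 kcal/mol. At B3LYP-D3(BJ)/def2-TZVP, 9.4 kcal/mol is computed as the reaction energy of the difluoromethyl member, -0.2 kcal/mol as that of the trifluoromethoxy member: a difference of 9.6 kcal/mol, and the trifluoromethoxy member lies lower. Subtracting the difluoromethyl member's reaction energy from the trifluoromethoxy member's gives the energy of a formal exchange: the trifluoromethoxy member's reaction forwards, the difluoromethyl member's backwards. As the level changes, the difluoromethyl member's reaction energy shifts by -7.1 kcal/mol, the trifluoromethoxy member's by -6.5 kcal/mol; the difference reads -10.2 kcal/mol at B3LYP-D3(BJ)/def2-SVP and -9.6 kcal/mol at B3LYP-D3(BJ)/def2-TZVP and so changes by 0.6 kcal/mol. In this class, where 345 pairs of 238 reactions are counted, the median sizes are 6.5 kcal/mol for the shift of a reaction energy and 0.3 kcal/mol for the change of a difference; in eight pairs out of ten the change stays at 0.7 kcal/mol or less; for the 200 pairs that can be ranked at B3LYP-D3(BJ)/def2-SVP, the ranking at B3LYP-D3(BJ)/def2-TZVP is the same in 190, reversed in none and too close to call in 10; that count includes this pair. In the case of one more pair from this class, take the difference at B3LYP-D3(BJ)/def2-TZVP to be its value at B3LYP-D3(BJ)/def2-SVP: within 0.7 kcal/mol of that value eight times out of ten; in 190 of the 200 ranked pairs the lower member stays the same; the 0.3 kcal/mol of a difference compares with 6.5 kcal/mol for a reaction energy on its own: at least double; agreement between the two settings is counted; the accuracy of either level is a separate matter. Carried over unchanged, this pair's difference would be off by 0.6 kcal/mol, within the 0.7 kcal/mol allowed; and the trifluoromethoxy member keeps the lower reaction energy from B3LYP-D3(BJ)/def2-SVP to B3LYP-D3(BJ)/def2-TZVP.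

How often such an estimate holds was counted on some computed cases of the class; for further cases it may hold less often.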